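Bonds made and broken, read off the drawing `CC(C)O[CH2:2][CH2:4][S@@:8](C)=[O:3]>>CC(C)O[CH:2]=[CH2:4].C[S:8][OH:3]`: H2-O3 is the new one, and H2-C2 and C4-S8 are gone on the product side.

The step drawn here, read from left to right, is a sulfoxide syn elimination.

The reactant, `CC(C)O[CH2:2][CH2:4][S@@:8](C)=[O:3]`, is a sulfoxide on a two-carbon chain. C2 carries the isopropoxy oxygen and two hydrogens, one of them H2, and C4 is a methylene joining C2 to S8. S8 carries a methyl group and O3, drawn doubly bonded, and it is drawn as a stereocentre. On the product side there are two molecules. The first, `[CH2:4]=[CH:2]OC(C)C`, is isopropyl vinyl ether: C2-C4 rises to a double bond, C2 now has one hydrogen beside the ether oxygen, and C4 is a methylene end. The second, `C[S:8][OH:3]`, has S8 with its methyl group, singly bonded to O3, and O3 bears the former H2, which passes from C2.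

Both levels are run on one set of geometries, from B3LYP-D3(BJ)/def2-SVP; all energies are electronic energies in the gas phase; a reaction energy is the difference between the separate, relaxed molecules of the two sides. The reaction energy of this step is 11.1 kcal/mol at M06-2X/def2-TZVP, 12.8 kcal/mol at ωB97M-V/def2-TZVP: a shift of +1.7 kcal/mol. Over 87 counted steps of this class, the median shift is +1.9 kcal/mol, with eight of ten between +1.5 kcal/mol and +2.3 kcal/mol; this step, one of those counted, lies inside that span. Given a further step of the class, the reaction energy at ωB97M-V/def2-TZVP is estimated as the one at M06-2X/def2-TZVP plus 1.9 kcal/mol; 0.4 kcal/mol is the margin, as far as that span reaches from the median; that margin is on the change of level alone. This step by the rule: 11.1 kcal/mol plus 1.9 kcal/mol comes to 13.0 kcal/mol, against 12.8 kcal/mol at ωB97M-V/def2-TZVP, a gap of 0.2 kcal/mol, inside the margin.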